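I begin with the groups beside the moving bond. One ring is a benzene carrying an aryl ether. The other is a pyrazole carrying an azetidine ring on its nitrogen. The ether leads on to a second benzene ring, and that ring holds a sulfonamide group ending in a thiadiazole ring. Here is the whole molecule. `s1ncnc1NS(=O)(c1cc(Cl)c(cc1F)[O:9][c:5]1ccc([cH:3][c:2]1-[c:6]1[n:4]([CH:1]2CNC2)nc[cH:8]1)F)=O` The neural network potential OrbMol v2 provided both geometries and energies. I read the moving bond as C2-C6. What happens here is a rotation around the bond between two aromatic rings, by way of the flat form. Of the four atoms beside the axis, C3 bears a hydrogen, C5 bears an ether oxygen, C8 bears a hydrogen and N4 bears a branched alkyl carbon. In the flat form C5 lines up with C8, and C3 with N4.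

The forecaster, with the drawing alone, reasoned that the flat form crowded both edges of the bond, with O9 pressing on H8 along one edge and H3 meeting the azetidine along the other. The azetidine contact looked the worse one, though the wide outer angles of the five-membered ring offered some relief and the azetidine could turn its methine hydrogen H1 toward H3. The oxygen edge seemed milder, as O9 was small and perhaps weakly attracted to H8, yet it could not give way freely and it pushed the rotor toward the azetidine side. Conjugation between the rings was judged a minor term, which left a barrier mainly steric in origin. The start was pictured as strongly twisted, with the distal ring of the ether folded over the pyrazole face, and stacking of that ring seemed able to deepen the minimum a little. The passage through the plane was then put at a moderate cost, well above a plain biaryl and far from a locked atropisomer.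

Now I turn to the calculation. The potential imitates ωB97M-V/def2-TZVPD. I want the twist first. The twist of one ring against the other reads 3° in the transition state, against about 55° in the form it leaves and about 60° in the form it reaches. The guess for the twist at the start, 60°, lay about 5° too wide. The torsion C5-C2-C6-N4 measures 178° at the transition state. Next I check the contacts in the plane. On the edge where C5 faces C8, the closest contact at the transition state is O9···H8 at 2.25 Å. At the saddle point, where C3 meets N4, H3···H1 is down to 1.93 Å. Then I look at the frame around the bond. The angle C2-C6-N4 reads 126° at the saddle point, against 124° in the form it leaves and 124° in the form it reaches. C2-C6 comes to 1.48 Å at the transition state, against 1.47 Å in the form it leaves and 1.47 Å in the form it reaches. Last come the energies. Barriers count from the starting form, as gas-phase electronic energy. I read off a 12.9 kcal/mol barrier. The path was followed from one initial conformer. For the barrier the guess was 8.0 kcal/mol, 4.9 kcal/mol too low. The step ends 2.1 kcal/mol above its start. That leaves a barrier of 10.8 kcal/mol for the way back. A second flat form, C5 beside N4, was left out.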